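`C[C:6](=O)[O:5]/[CH:9]=[CH:4]\[CH:1]=[N:8]\Cc1ccccc1>>C[C:6](=O)[N:8](Cc1ccccc1)/[CH:1]=[CH:4]\[CH:9]=[O:5]`

`C[C:6](=O)[O:5]/[CH:9]=[CH:4]\[CH:1]=[N:8]\c1cccc(Cl)c1>>C[C:6](=O)[N:8](c1cccc(Cl)c1)/[CH:1]=[CH:4]\[CH:9]=[O:5]`

Taken from left to right as drawn, the one reaction is a 1,5-shift of an acyl group from oxygen to nitrogen and so is the other.

The two reactants differ at one place, the group on N8: a benzyl group in the benzyl member, a 3-chlorophenyl group in the 3-chlorophenyl member. On the left-hand side of each reaction stands an open chain of five atoms, O5, C9, C4, C1 and N8, with the acyl group on O5 and C6 as the carbonyl carbon of that group. The chain carries a double bond between C9 and C4 and a second one between C1 and N8. On the right-hand side stands the same chain with the acyl group on N8 and with O5 as a carbonyl oxygen at the chain's end.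

In both reactions the right-hand side has the bond N8-C6, which the left-hand side lacks, and the bond O5-C6 is gone. Within the chain, C1-C4 rises to a double bond, C9-O5 rises to a double bond, N8-C1 drops to a single bond and C4-C9 drops to a single bond.

The changed group stands on N8 on both sides, and N8 is itself an atom whose bonds change. In the benzyl member a methylene carbon stands between N8 and the phenyl ring. In the 3-chlorophenyl member a ring carbon is bonded directly to N8, and the chlorine stands on the ring at the meta position to that carbon.

Lower means more negative or less positive, and a lower member is named only where the two differ by more than 1.0 kcal/mol; the reaction energies compared are electronic ones, for the gas phase; a reaction energy is, for both members, the difference between the reactant and the product, each at its lowest located minimum, left-hand side subtracted from right-hand side; reactants and products keep the structures optimised at B3LYP-D3(BJ)/def2-SVP, at whichever level their energy is computed.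

The reaction energies at B3LYP-D3(BJ)/def2-SVP are -8.5 kcal/mol (the benzyl member) and -1.5 kcal/mol (the 3-chlorophenyl member); the difference comes to 7.0 kcal/mol, and the lower value belongs to the benzyl member.

For the reaction energy at ωB97M-V/def2-TZVP the calculation returns -5.2 kcal/mol for the benzyl member and -0.6 kcal/mol for the 3-chlorophenyl member; the benzyl member's reaction energy is the lower of the two, by 4.6 kcal/mol.

The difference, the 3-chlorophenyl member's reaction energy less the benzyl member's, is itself a reaction energy: that of a formal exchange, the 3-chlorophenyl member's reaction run forwards and the benzyl member's run backwards.

The step from B3LYP-D3(BJ)/def2-SVP to ωB97M-V/def2-TZVP changes the reaction energy of the benzyl member by +3.3 kcal/mol and that of the 3-chlorophenyl member by +0.9 kcal/mol: the difference goes from +7.0 kcal/mol to +4.6 kcal/mol, a change of 2.4 kcal/mol.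

From 149 reactions of this class 170 pairs were formed and counted: this change of level shifts a reaction energy by 2.7 kcal/mol and the difference within a pair by 0.5 kcal/mol, median sizes; in eight pairs out of ten the difference changes by at most 1.4 kcal/mol; a lower member is named at B3LYP-D3(BJ)/def2-SVP in 108 pairs; at ωB97M-V/def2-TZVP that member stays lower in 96, gives way in 1, and the call is too close in 11; this pair is part of that count.

Looking ahead to the next pair of this class, the difference at B3LYP-D3(BJ)/def2-SVP serves as the estimate at ωB97M-V/def2-TZVP, to within 1.4 kcal/mol eight times out of ten; the ranking is kept in 96 of 108 ranked pairs; one reaction energy alone shifts by 2.7 kcal/mol in the median, at least double the 0.5 kcal/mol of a difference; what is measured is the change of level, not the error of either level.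

The rule, applied to this pair, misses by 2.4 kcal/mol, outside the 1.4 kcal/mol allowed; the benzyl member stays the lower member, at B3LYP-D3(BJ)/def2-SVP and at ωB97M-V/def2-TZVP.

How often such an estimate holds was counted on some computed cases of the class; for further cases it may hold less often.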